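Student: Which bonds change when this open chain closes to a ring, and how high is the barrier?

Tutor: Let us begin at the reactant end of the path and read the structures with care. The reaction as drawn is `COC(OC)[C:8]#[N+:7][N-:1]/[C:4](C1CC1)=[N:3]/C>>COC(OC)[c:8]1[n:3](C)[c:4](C2CC2)[n:1][n:7]1`.

The step drawn here, read from left to right, is a ring closure of an N-imidoyl nitrile imine to a 4H-1,2,4-triazole.

The reactant is an open chain, and the atoms that matter stand in a row: C8, N7, N1, C4, N3. C8 carries the dimethoxymethyl group and is drawn with a triple bond to N7. N7 bears a formal positive charge, and its neighbour N1 bears a formal negative charge. N1 is joined by a single bond to C4, which carries the cyclopropyl group. C4 is drawn with a double bond to N3, and N3 carries the methyl group. C8 and N3 stand at the two ends of this row, and the drawing has no bond between them.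

Now read the other side of the arrow. The product has no formal charges. Its five-membered ring holds two carbons and three nitrogens, and the methyl group sits on a ring nitrogen. One new bond is drawn: C8-N3 forms, and that closes the ring. N1-C4 rises to a double bond, and C4-N3 drops to a single bond. C8-N7 starts as the triple bond of the chain and ends as a bond of the ring.

That much the drawing tells us. The rest has to come from the calculation.

Here the level is B3LYP-D3(BJ)/def2-SVP in the gas phase, energies are told in electronic energy and a barrier is measured from the minimum at the reactant end of the path, save where something else is named. Charges are IAO charges and bond orders are Wiberg bond orders in the IAO basis. Along the path the bonds change in one stage.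

Where does the transition state lie? The transition state is reached at 14% of the stretch of the path in which the bonds change.

The bond to look at there is C8-N3. 14% into the stretch of the path in which the bonds change, the electronic energy at B3LYP-D3(BJ)/def2-SVP in the gas phase stands at 5.0 kcal/mol above the minimum at the reactant end of the path; C8-N3 is 2.48 Å long (bond order 0.18).

How high is the barrier? The calculation gives a 5.0 kcal/mol barrier in electronic energy above the minimum at the reactant end of the path at B3LYP-D3(BJ)/def2-SVP in the gas phase, with a 4.0 kcal/mol barrier in electronic energy above the minimum at the reactant end of the path at ωB97M-V/def2-TZVP//B3LYP-D3(BJ)/def2-SVP in the gas phase beside it.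

How far has C8-N3 come at the transition state? At the transition state the forming bond stands at 11% of its change in bond order; under 40% counts as early and over 60% as late, so it is early; the per cent of the stretch measures something else, the place on the way.

Where along the stretch does C8-N3 reach the middle of its change? C8-N3 has made half of its change by 54% of the stretch of the path in which the bonds change.

Now take C8-N3 once more. 50% into the stretch of the path in which the bonds change, the electronic energy at B3LYP-D3(BJ)/def2-SVP in the gas phase stands at 2.0 kcal/mol below the minimum at the reactant end of the path; C8-N3 is 2.05 Å long (bond order 0.57).

From the point at 50% of that stretch the energy has 56.6 kcal/mol yet to fall to the minimum at the product end of the path. For the step as a whole the calculation finds a reaction energy that comes to -58.6 kcal/mol in electronic energy between the minima at the two ends of the path at B3LYP-D3(BJ)/def2-SVP in the gas phase. This step's reaction energy is better taken from ωB97M-V/def2-TZVP, which on the same geometries gives -65.8 kcal/mol.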